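Notes for later, on one cycloaddition with four rival paths. All four share the same two starting molecules: the diene `Cl[C:8]1=[CH:6]C[CH:1]=[CH:4]1` and the imine `CCC/[CH:5]=[N:7]/C`. Reading the diene: a five-membered ring with the chlorine on C8, double bonds C6-C8 and C1-C4, a single bond joining C4 to C8, and a methylene group linking C1 to C6. Reading the imine: C5 carries the propyl group, N7 carries the methyl group, and C5-N7 is the double bond.

The diene reacts at its two ends, C1 and C6, and the imine reacts through C5 and N7. On every path two new bonds form, and the reacting atoms make a ring of six atoms at the transition state. The other changes are common too: C5-N7 drops to a single bond, C1-C4 and C6-C8 each drop to a single bond, and C4-C8 rises to a double bond. In every product the chlorine stays on C8, the old methylene group is a one-atom bridge between C1 and C6, and C5 with N7 forms a two-atom bridge between the same carbons.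

Now the fork. C6 is the diene end next to the chlorine-bearing carbon, and the question is which imine atom it takes. On the meta paths it takes C5, and C1 takes N7: `Cl[C:8]1=[CH:6]C[CH:1]=[CH:4]1.CCC/[CH:5]=[N:7]/C>>CCC[C@H:5]1[C@H:6]2C[C@H:1]([CH:4]=[C:8]2Cl)[N:7]1C`. On the para paths it takes N7, and C1 takes C5: `Cl[C:8]1=[CH:6]C[CH:1]=[CH:4]1.CCC/[CH:5]=[N:7]/C>>CCC[C@@H:5]1[C@@H:1]2C[C@@H:6]([C:8](Cl)=[CH:4]2)[N:7]1C`. Each pairing then comes under two names, exo and endo, with the same bonds under both names and different stereocentres in the drawn products. The meta products are `CCC[C@H]1[C@H]2C[C@H](C=C2Cl)N1C` for exo and `CCC[C@@H]1[C@H]2C[C@H](C=C2Cl)N1C` for endo. The para products are `CCC[C@@H]1[C@H]2C=C(Cl)[C@H](C2)N1C` for exo and `CCC[C@@H]1[C@@H]2C=C(Cl)[C@@H](C2)N1C` for endo.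

Open questions: how far have the new bonds come at each transition state, how high is each barrier, and what goes along with the barrier?

Bonds first. For the word on progress, the bond orders are of Wiberg's kind, in the IAO basis, at B3LYP-D3(BJ)/def2-SVP. The calculation has lengths of 2.08 Å for C6-C5 and 2.14 Å for C1-N7 at the transition state of the exo meta path, along with a synchronicity of 0.91 at the transition state of the exo meta path. On average the two forming bonds stand at 43% of their change in bond order at the transition state of the exo meta path. Keeping C6-C5 and C1-N7, the endo structure has lengths of 2.11 Å for C6-C5 and 2.10 Å for C1-N7 at the transition state of the endo meta path, along with a synchronicity of 0.94 at the transition state of the endo meta path. On average the two forming bonds stand at 45% of their change in bond order at the transition state of the endo meta path.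

Turning to the para bonds, the exo structure has lengths of 2.11 Å for C1-C5 and 2.12 Å for C6-N7 at the transition state of the exo para path, along with a synchronicity of 0.94 at the transition state of the exo para path. On average the two forming bonds stand at 43% of their change in bond order at the transition state of the exo para path. The endo structure of that pairing has lengths of 2.12 Å for C1-C5 and 2.08 Å for C6-N7 at the transition state of the endo para path, along with a synchronicity of 0.96 at the transition state of the endo para path. On average the two forming bonds stand at 45% of their change in bond order at the transition state of the endo para path.

Next, energies. For all of them, unless the sentence names something else, read every energy as electronic energy at ωB97M-V/def2-TZVP on geometries from B3LYP-D3(BJ)/def2-SVP in the gas phase and every barrier as measured from the separated molecules. How high is each barrier? In rising order of the barrier in electronic energy above the separated molecules at ωB97M-V/def2-TZVP//B3LYP-D3(BJ)/def2-SVP in the gas phase: the exo meta path, 23.4 kcal/mol, and the exo para path, 24.3 kcal/mol, about the same; the endo meta path, 26.1 kcal/mol; the endo para path, 27.2 kcal/mol.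

Setting the two exo paths side by side, the barrier in electronic energy above the separated molecules at ωB97M-V/def2-TZVP//B3LYP-D3(BJ)/def2-SVP in the gas phase of the exo meta path and that of the exo para path lie 0.9 kcal/mol apart, which counts as about the same. The exo meta path and the exo para path lie too close to name a winner. Within the meta pairing, the barrier in electronic energy above the separated molecules at ωB97M-V/def2-TZVP//B3LYP-D3(BJ)/def2-SVP in the gas phase of the exo meta path lies 2.7 kcal/mol below that of the endo meta path. Across both the pairing and the name, the barrier in electronic energy above the separated molecules at ωB97M-V/def2-TZVP//B3LYP-D3(BJ)/def2-SVP in the gas phase of the exo meta path lies 3.8 kcal/mol below that of the endo para path. The series as a whole spans a range of 3.8 kcal/mol between the lowest and the highest value of the barrier in electronic energy above the separated molecules at ωB97M-V/def2-TZVP//B3LYP-D3(BJ)/def2-SVP in the gas phase in the series.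

Where do the transition states sit along their paths? The transition state is central in all four paths. And the two new bonds of the endo para structure? At the transition state of the endo para path, C1-C5 and C6-N7 are about equally far along.

Last, the product side of each path: in rising order of the reaction energy in electronic energy between the separate, relaxed molecules of the two sides at ωB97M-V/def2-TZVP//B3LYP-D3(BJ)/def2-SVP in the gas phase: the exo para path, -19.3 kcal/mol, and the exo meta path, -19.0 kcal/mol, about the same; the endo meta path, -17.3 kcal/mol; the endo para path, -15.6 kcal/mol. Does the reaction energy go along with the barrier here? Among the four paths, in every pair that differs in both, the lower barrier in electronic energy above the separated molecules at ωB97M-V/def2-TZVP//B3LYP-D3(BJ)/def2-SVP in the gas phase goes with the lower reaction energy between the separate, relaxed molecules of the two sides.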